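Let us begin at the reactant end of the path, with the left side of the drawing on the board, and write the whole step out with its labels: `[CH:6]#[N+:1][O-:2].c1csc([CH:3]=[O:9])c1>>c1csc([C@@H:3]2[O:2][N:1]=[CH:6][O:9]2)c1`. On the left, C6 carries one hydrogen and is triply bonded to N1; N1 bears the formal plus charge and O2, bonded to N1, the formal minus charge. The other molecule has a ring of five atoms with sulfur in it, and on that ring sits C3, doubly bonded to O9. As drawn, from left to right, this step is a 1,3-dipolar cycloaddition of a nitrile oxide to a carbonyl group.

Now we read the two sides against each other. Two bonds form: C6-O9 and O2-C3. O9-C3 drops to a single bond, and C6-N1, triple on the left, stands double on the right. N1 sits between C6 and O2 in both drawings. On the right, C3, O2, N1, C6 and O9 make up a new ring of five atoms, and C3 keeps its hydrogen and the sulfur ring as well. The sulfur ring itself is drawn alike on both sides.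

Two conventions go on the board here. Unless something else is named, an energy here is an electronic energy at B3LYP-D3(BJ)/def2-SVP in the gas phase and a barrier is counted from the complex of the two partners. By bond order is meant the Wiberg bond order in the IAO basis, by charge the IAO charge.

With that in place, we have our eye on C6, O9, O2 and C3. How long are C6-O9 and O2-C3 at a point on the climb, and how high is the energy there? Once 26% of the stretch of the path in which the bonds change lies behind, the electronic energy at B3LYP-D3(BJ)/def2-SVP in the gas phase has come to 17.3 kcal/mol above the complex of the two partners; C6-O9 measures 2.01 Å (bond order 0.24), O2-C3 measures 2.33 Å (0.17).

Where does the transition state lie? The transition state comes at 35% of the stretch of the path in which the bonds change. How far have the bond changes come there? Judged by how far the bond changes have come at the transition state, 30% on average (under 40% early, over 60% late), the transition state is early; the per cent of the stretch says where it lies on the way, which is another measure. How high is that saddle point? The calculation gives a barrier of 18.7 kcal/mol at B3LYP-D3(BJ)/def2-SVP in the gas phase, in electronic energy, above the complex of the two partners. Beside it stands a barrier of 20.4 kcal/mol at ωB97M-V/def2-TZVP//B3LYP-D3(BJ)/def2-SVP in the gas phase, in electronic energy, above the complex of the two partners. Along the path the bonds change in one stage.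

Our eyes go back to C6, O9, O2 and C3 on the other side of the saddle point. Once 99% of the stretch of the path in which the bonds change lies behind, the electronic energy at B3LYP-D3(BJ)/def2-SVP in the gas phase has come to 18.1 kcal/mol below the complex of the two partners; C6-O9 measures 1.37 Å (bond order 1.03), O2-C3 measures 1.51 Å (0.87). The point at 99% of that stretch is not the path's end: its energy stands 3.5 kcal/mol above the minimum at the product end of the path. Over the whole step, the calculation gives a reaction energy of -21.6 kcal/mol at B3LYP-D3(BJ)/def2-SVP in the gas phase, in electronic energy, between the minima at the two ends of the path. B3LYP-D3(BJ)/def2-SVP puts this step's reaction energy too high: on the same geometries ωB97M-V/def2-TZVP gives -31.2 kcal/mol.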